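On seeing `CC1O[C:3](C)(C)[C:9]1(O)[OH:7]` and `C[CH:3](C)OC(C)[C:9](=[O:7])O`, the forecaster thought of a fragmentation that would run through one compact arrangement of the reacting atoms. The drawn structures show what has to happen. The reactant is a four-membered ring made of one oxygen and three carbons. C9 is a ring carbon that carries two hydroxyl groups, one of them O7 with its hydrogen H7. C3 is the neighbouring ring carbon, bearing two methyl groups and bound to the ring oxygen. In the product the ring is open, C3 carries the former H7 as part of an isopropyl ether, and C9 belongs to a carboxylic acid group. The labelled reaction is `CC1O[C:3](C)(C)[C:9]1(O)[OH:7]>>CC(O[CH:3](C)C)[C:9](O)=[O:7]`. C3-H7 forms, O7-H7 breaks and C3-C9 breaks, while the C9-O7 bond rises to a double bond.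

The forecaster reasoned that C3 would turn into a cation-like centre supported by its ring oxygen as the ring bond stretched. It reasoned that the hydrogen would then be delivered to C3 with hydride character, and that the two oxygens on C9 would support the developing acid group. The forecaster argued that opening the small ring and making a carbonyl group out of the diol carbon should pull the barrier down relative to a plain hydrogen shift on an open chain. It thought that the tight geometry of the transfer would nevertheless give poor overlap and a bent path for the hydrogen, so the climb was expected to stay costly. On the geometry, the forecaster assumed that the carbon-carbon bond would have to stretch before C3 could accept the hydrogen. The hydrogen was therefore expected to sit roughly midway between O7 and C3 at the saddle point, with both of its bonds stretched beyond their resting values. With the heavy-atom cleavage pictured as advanced and the hydrogen as partly transferred, the forecaster judged that the transition state would be central.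

Now the calculation. In the optimised saddle point the reacting atoms C3, C9, O7 and H7 form a ring of four atoms, and the path has a single stage. The new bond to carbon comes into view with C3-H7 at 1.51 Å at the transition state, against C3-H7 at 1.10 Å at the product end of the path. The blind forecast of 1.38 Å for C3-H7 at the transition state was 0.13 Å too short, which counts as a hit. The hydroxyl bond starts with O7-H7 at 0.97 Å at the reactant end of the path, and the saddle point has O7-H7 at 1.24 Å at the transition state. As to this distance, the forecast of 1.28 Å for O7-H7 was 0.04 Å too long, which counts as a hit. The ring bond is found with C3-C9 at 1.58 Å at the reactant end of the path and with C3-C9 at 2.02 Å at the transition state.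

How far has each bond come? A convention is needed here: by bond order is meant the Wiberg bond order in the IAO basis, by charge the IAO charge, at B3LYP-D3(BJ)/def2-SVP. On that scale C3-H7 stands at 26% of its change in bond order at the transition state, and O7-H7 stands at 61% of its change in bond order. For the ring bond, C3-C9 stands at 58% of its change in bond order. The carbonyl in the making shows a bond order of 1.15 for C9-O7. Set side by side, at the transition state, O7-H7 and C3-C9 are about equally far along, and at the transition state, C3-H7 is less advanced than C3-C9. The spread among the bonds is expressed by a synchronicity of 0.77 at the transition state. Over the whole set, on average the three forming and breaking bonds stand at 48% of their change in bond order at the transition state. On the place of the saddle point along the path, the blind forecast that the transition state would be central holds: this is a central transition state.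

The energies remain, and their convention is stated once: unless something else is named, an energy here is an electronic energy at ωB97M-V/def2-TZVP on geometries from B3LYP-D3(BJ)/def2-SVP in the gas phase, and a barrier is counted from the minimum at the reactant end of the path. Between the two ends the calculation finds a reaction energy of -16.1 kcal/mol in electronic energy between the minima at the two ends of the path at ωB97M-V/def2-TZVP//B3LYP-D3(BJ)/def2-SVP in the gas phase. The climb to the saddle point comes out as a 67.7 kcal/mol barrier in electronic energy above the minimum at the reactant end of the path at ωB97M-V/def2-TZVP//B3LYP-D3(BJ)/def2-SVP in the gas phase. The blind forecast of 48.0 kcal/mol for the barrier in electronic energy above the minimum at the reactant end of the path at ωB97M-V/def2-TZVP//B3LYP-D3(BJ)/def2-SVP in the gas phase was 19.7 kcal/mol too low.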